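`CC(C)(C)[N:1]=[N+:6]=[N-:3].C[C:5]1=[CH:2]C1`

Two bonds have to be made, and each joins one molecule to the other: N1-C2 forms, and N3-C5 forms. In the same step, N1-N6 drops to a single bond, and C2-C5 drops to a single bond. As drawn, no bond in either molecule breaks. N6 and N3 are joined by a double bond in the azide as drawn and by a double bond in the product as drawn. The first molecule is tert-butyl azide, `CC(C)(C)[N:1]=[N+:6]=[N-:3]`, a chain of three nitrogen atoms. N1 carries the tert-butyl group, N6 stands in the middle with a formal positive charge, and N3 stands at the end with a formal negative charge and no substituent. The second molecule is methylcyclopropene, `C[C:5]1=[CH:2]C1`, a ring of three carbon atoms. C5 bears the methyl group, C2 bears one hydrogen, and the third ring atom is a methylene group bonded to both of them. As drawn, the nitrogen with the tert-butyl group meets the ring carbon with the hydrogen, and the unsubstituted end of the azide meets the ring carbon with the methyl group. The product is `CC(C)(C)[N:1]1[N:6]=[N:3][C@:5]2(C)C[C@H:2]12`. It is a bicyclic molecule in which a five-membered ring shares one bond with a three-membered ring. The five-membered ring runs N1, N6, N3, C5, C2. The tert-butyl group stays on N1, which now has three single bonds and no formal charge. The methyl group stays on C5, and the hydrogen stays on C2. The methylene group spans C5 and C2 and completes the three-membered ring. Both of these carbon atoms are drawn as stereocentres.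

52 reactions that we have computed ourselves make up a card of this reaction's class: each, as drawn, a 1,3-dipolar cycloaddition of an azide to an alkene, each with a path that joins its two ends; all of them pair an azide with a cyclopropene. At ωB97M-V/def2-TZVP//B3LYP-D3(BJ)/def2-SVP in the gas phase, all energies are electronic; a barrier counts from the separated molecules. Eight of ten barriers of the card lie between 13.7 kcal/mol and 15.8 kcal/mol; the median is 14.8 kcal/mol. The card's test on itself: each member is left out in turn and given the median of the others; the mean absolute error is 0.9 kcal/mol, and 90% of the estimates lie within two kcal/mol. This reaction's own estimate, made without it, is 14.7 kcal/mol. The calculation gives a barrier of 15.3 kcal/mol. Among the card's barriers this one lies inside the span that holds eight of ten. The estimate missed by 0.6 kcal/mol, too low; that is about as large as the card's mean error of 0.9 kcal/mol. At the saddle point, N1-C2: between 2.21 Å and 2.31 Å in eight of ten of the card's reactions, 2.25 Å by the card's estimate, 2.24 Å in the calculation; N3-C5: between 2.19 Å and 2.26 Å in eight of ten of the card's reactions, 2.23 Å by the card's estimate, 2.24 Å in the calculation. Judged by how far the bond changes have come, the transition state is early.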